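`C[N+:1](=[CH2:9])[N-:3]C(=O)c1ccccc1.C[C:2]#[CH:6]`

Which bonds have to be made and broken between C9, C2, N3 and C6 in this reaction: `C[N+:1](=[CH2:9])[N-:3]C(=O)c1ccccc1.C[C:2]#[CH:6]>>C[N:1]1[CH2:9][C:2](C)=[CH:6][N:3]1C(=O)c1ccccc1`?

As drawn, from left to right, this step is a 1,3-dipolar cycloaddition of an azomethine imine to an alkyne.

What does each molecule bring to the step? In `C[N+:1](=[CH2:9])[N-:3]C(=O)c1ccccc1`, N1 carries a methyl group, a double bond to the methylene carbon C9 and a positive formal charge. Its neighbour N3 carries a negative formal charge and a benzoyl group, attached through the carbonyl carbon. In `C[C:2]#[CH:6]`, which is propyne, the triple bond joins C2, which bears a methyl group, to C6, which bears a hydrogen.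

Which new bonds appear? Two bonds form. C9-C2 closes between the methylene carbon and the alkyne carbon that bears the methyl group, and N3-C6 closes between the negatively charged nitrogen and the alkyne carbon that bears the hydrogen.

What becomes of the multiple bonds already present? C9-N1 drops to a single bond, and C2-C6 drops from a triple to a double bond. No drawn bond breaks outright.

What does the product look like? In `C[N:1]1[CH2:9][C:2](C)=[CH:6][N:3]1C(=O)c1ccccc1`, the atoms N1, C9, C2, C6 and N3 make a five-membered ring, and both nitrogens are free of formal charge.

Every barrier here is an electronic energy at B3LYP-D3(BJ)/def2-SVP; nothing was optimised in a solvent model: the gas-phase geometries are kept, and the energy in such a model is computed on them as they are; every barrier is taken from the separated molecules.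

The barrier of this step is 10.0 kcal/mol in the gas phase, 11.7 kcal/mol in a conductor-like polarizable continuum model of toluene: the change of medium shifts the barrier by +1.7 kcal/mol.

Looking at all 187 counted steps of this class, a median shift of +1.7 kcal/mol is found, and a span of +1.0 kcal/mol to +3.0 kcal/mol for eight of ten; this step belongs to those counted and lies within that span.

For a further step that belongs to this class, the barrier in the gas phase plus 1.7 kcal/mol serves as the estimate of the one in the conductor-like model of toluene; the margin on that is 1.3 kcal/mol, the span's greatest distance from the median; the margin speaks of the shift alone and leaves open whether the continuum model is right; with 1.3 kcal/mol of margin on 1.7 kcal/mol, eight cases of ten share the sign of the shift, while its size runs from +1.0 kcal/mol to +3.0 kcal/mol.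

For the step at hand, 10.0 kcal/mol plus 1.7 kcal/mol gives 11.7 kcal/mol, the very value computed in the conductor-like model of toluene, to the tenth; without the 1.7 kcal/mol of the rule the gap is 1.7 kcal/mol.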